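The question is how the step `FC(F)(F)c1ccc[n:7][c:1]1[N:9]=[N+:6]=[N-:4]>>FC(F)(F)c1ccc[n:7]2[n:4][n:6][n:9][c:1]12` runs along its path: which bonds change, where the transition state lies and what height the barrier has.

The step drawn here, read from left to right, is an azide-tetrazole ring closure.

The reactant is a pyridine with two substituents on adjacent ring carbons. C1 is the ring carbon next to the ring nitrogen N7, and it carries the azide group through N9. The ring carbon on the other side of C1 carries the trifluoromethyl group, and the remaining three ring carbons carry only hydrogen. The azide chain runs from N9 through N6 to N4, with a formal positive charge on N6 and a formal negative charge on the terminal atom N4. Three atoms lie between N7 and N4, namely C1, N9 and N6, so a bond between N7 and N4 closes a ring.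

The product as drawn has a five-membered ring fused to the six-membered ring. The new ring holds four nitrogen atoms and one carbon atom. N7 and C1 are the two atoms that the rings share. Both sides of the arrow hold the same atoms, so the step is a rearrangement within one molecule.

N7-N4 is the one bond that forms, and nothing breaks as drawn. C1-N9 and N6-N4 join the same atoms on both sides of the arrow. To follow these bonds, note that bond orders are Wiberg bond orders in the IAO basis and charges are IAO charges. In the calculation C1-N9 goes up in order and N6-N4 goes down in order.

Four things are open. Does the path run in a single stage, or does it pass through an intermediate? Where does the transition state lie? How high is the barrier? And how do the two ends of the path compare in energy?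

On the first of these, the path has a single stage. As for the place of the saddle point, the transition state comes at 48% of the stretch of the path in which the bonds change. Judged by how far the bond changes have come, the transition state is early.

The heights come next, and what follows is electronic energy at B3LYP-D3(BJ)/def2-SVP in the gas phase wherever nothing else is named, with each barrier counted from the minimum at the reactant end of the path. The step has a barrier of 21.0 kcal/mol in electronic energy above the minimum at the reactant end of the path at B3LYP-D3(BJ)/def2-SVP in the gas phase, and the same structures give a barrier of 20.5 kcal/mol in electronic energy above the minimum at the reactant end of the path at ωB97M-V/def2-TZVP//B3LYP-D3(BJ)/def2-SVP in the gas phase.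

The atoms to look at in the middle of the stretch are N7 and N4, the pair that the new bond joins. There, 50% into the stretch of the path in which the bonds change, the electronic energy at B3LYP-D3(BJ)/def2-SVP in the gas phase stands at 21.0 kcal/mol above the minimum at the reactant end of the path; N7-N4 is 1.96 Å long (bond order 0.47).

At what place on the path has this new bond made half of its change? N7-N4 reaches half of its change at 60% of the stretch of the path in which the bonds change.

The next place to look is the closing part of the stretch, at the same pair of atoms. There, 95% into the stretch of the path in which the bonds change, the electronic energy at B3LYP-D3(BJ)/def2-SVP in the gas phase stands at 7.3 kcal/mol above the minimum at the reactant end of the path; N7-N4 is 1.46 Å long (bond order 1.07).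

The point at 95% of that stretch is not the path's end: its energy stands 4.9 kcal/mol above the minimum at the product end of the path. The step has a reaction energy of 2.4 kcal/mol in electronic energy between the minima at the two ends of the path at B3LYP-D3(BJ)/def2-SVP in the gas phase. With the geometries unchanged, a better level, ωB97M-V/def2-TZVP, gives this step a reaction energy of -3.3 kcal/mol. In electronic energy the step is therefore downhill, not uphill.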